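`C[CH:2]=[N+:5]=[N-:4].COC(=O)C[C:9]#[CH:6]`

One position varies here: the group on C2, the diazo carbon, and four groups are tried there: methyl, methoxycarbonyl, ethyl and acetyl. Everything else stays put. The alkyne is always `[CH:6]#[C:9]CC(=O)OC`, with C6 as its terminal carbon, the one with the hydrogen, and C9 as its internal carbon, the one with the methylene that leads on to the ester group. The four diazo compounds are `CC=[N+]=[N-]`, `COC(=O)C=[N+]=[N-]`, `CCC=[N+]=[N-]` and `CC(=O)C=[N+]=[N-]`. Drawn out for the methyl member, with labels on the reacting atoms, the whole change is `C[CH:2]=[N+:5]=[N-:4].COC(=O)C[C:9]#[CH:6]>>COC(=O)C[C:9]1=[CH:6][N:4]=[N:5][C@@H:2]1C`.

Reading that drawing, and it goes the same way for all four. In the diazo unit C2 is doubly bonded to N5, and N5 doubly bonded to N4, with the formal plus on N5 and the formal minus on N4. Two bonds form: C2-C9 and N4-C6. C2-N5 drops to a single bond. C9-C6, triple in the alkyne, is drawn double in the product. C2 ends up as a ring carbon holding one hydrogen, the varied group, N5 and C9. At the transition state the reacting atoms form a ring of five atoms, in all four members.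

Now what differs, and where it sits. The varied group is bonded straight to C2. That carbon is one end of the new bond C2-C9, and it is also bonded to N5. N4-C6, the other new bond, does not touch C2, and the path from the varied group to N4 runs through C2 and N5.

As drawn, the four fall into two pairs. In the methyl and ethyl members the atom on C2 is a saturated carbon carrying only hydrogen or carbon, and the ethyl member has one extra methylene compared with the methyl member. In the acetyl and methoxycarbonyl members the atom on C2 is a carbonyl carbon. Within that pair the carbonyl carbon carries a methyl in the acetyl member and an oxygen with a methyl on it in the methoxycarbonyl member. At the transition state the acetyl and methoxycarbonyl members are both s-trans at that carbonyl group.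

What is open: how high is each barrier, and which other quantity changes from member to member along with it? I'll take the candidates one at a time: the reaction energy, the distances of the forming bonds, how far those bonds have come, and how evenly they change.

Barriers next, with one line for later use. The setting, unless another is named: electronic energy, ωB97M-V/def2-TZVP//B3LYP-D3(BJ)/def2-SVP, the gas phase, with a barrier measured from the separated molecules. In the calculation, in rising order of the barrier in electronic energy above the separated molecules at ωB97M-V/def2-TZVP//B3LYP-D3(BJ)/def2-SVP in the gas phase: the methyl member, 13.1 kcal/mol; the ethyl member, 14.3 kcal/mol; the acetyl member, 15.9 kcal/mol, and the methoxycarbonyl member, 16.8 kcal/mol, about the same. The four are spread over a range of 3.7 kcal/mol between the lowest and the highest value of the barrier in electronic energy above the separated molecules at ωB97M-V/def2-TZVP//B3LYP-D3(BJ)/def2-SVP in the gas phase in the series.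

Now the reaction energies, for the same ring closure. As the calculation has it, in rising order of the reaction energy in electronic energy between the separate, relaxed molecules of the two sides at ωB97M-V/def2-TZVP//B3LYP-D3(BJ)/def2-SVP in the gas phase: the ethyl member, -61.4 kcal/mol, and the methyl member, -60.9 kcal/mol, about the same; the acetyl member, -53.1 kcal/mol; the methoxycarbonyl member, -51.8 kcal/mol. Does the reaction energy go along with the barrier here?

Among the four members, in every pair that differs in both, the lower barrier in electronic energy above the separated molecules at ωB97M-V/def2-TZVP//B3LYP-D3(BJ)/def2-SVP in the gas phase goes with the lower reaction energy between the separate, relaxed molecules of the two sides; in one further pair the barrier differs though the reaction energy does not.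

Now the geometry at the transition state. Start with N4-C6, the new bond that does not touch C2. In the optimised structures, in rising order of the length of N4-C6 at the transition state: the methoxycarbonyl member, 2.19 Å, and the acetyl member, 2.20 Å, about the same; the methyl member, 2.31 Å, and the ethyl member, 2.34 Å, about the same. Does the N4-C6 distance at the transition state go along with the barrier?

Among the four members, in every pair that differs in both, the lower barrier in electronic energy above the separated molecules at ωB97M-V/def2-TZVP//B3LYP-D3(BJ)/def2-SVP in the gas phase goes with the longer N4-C6 distance at the transition state; in one further pair the barrier differs though that distance does not.

Then C2-C9, the new bond on the carbon that bears the varied group. The saddle points have a C2-C9 distance of 2.29 Å at the transition state of the methyl member and a C2-C9 distance of 2.26 Å at the transition state of the ethyl member. Beside those, the calculation has a C2-C9 distance of 2.25 Å at the transition state of the acetyl member and a C2-C9 distance of 2.26 Å at the transition state of the methoxycarbonyl member.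

Next, a second ruler for the same two bonds. The bond orders are of Wiberg's kind, in the IAO basis, at B3LYP-D3(BJ)/def2-SVP. How far have the two new bonds come at the saddle point? The transition state is early in all four members. The two forming bonds have made 26% of their change in bond order on average at the transition state of the methyl member, and the two forming bonds have made 26% of their change in bond order on average at the transition state of the ethyl member. The two forming bonds have made 29% of their change in bond order on average at the transition state of the methoxycarbonyl member, and the two forming bonds have made 28% of their change in bond order on average at the transition state of the acetyl member.

How evenly do the two new bonds change? In the calculation, in rising order of the synchronicity at the transition state: the ethyl member, 0.88, and the methyl member, 0.89, about the same; the methoxycarbonyl member, 0.96, and the acetyl member, 0.98, about the same. For the acetyl member in particular, C2-C9 and N4-C6 are about equally far along at the transition state of the acetyl member.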